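Which way round does `CCCC#[N+][S-]` add to `C=Cc1ccoc1`, and how high is the barrier each way?

Let us take it slowly and begin with the drawings. In `CCC[C:2]#[N+:9][S-:5]` the propyl group sits on C2, N9 stands next to it with the formal positive charge, and S5 is the terminal atom with the formal negative charge. In `c1cc([CH:8]=[CH2:1])co1` the furan ring sits on C8, and C1 is a bare methylene end.

C2 and S5 are the outer atoms of that three-atom unit, and C1 and C8 are the two alkene carbons. Each outer atom must bond to one alkene carbon, so the only choice is the pairing. On the substituted carbon at sulfur path, C2-C1 and S5-C8 form, and the product is `CCC[C:2]1=[N:9][S:5][C@@H:8](c2ccoc2)[CH2:1]1`. On the substituted carbon at carbon path, C2-C8 and S5-C1 form, and the product is `CCC[C:2]1=[N:9][S:5][CH2:1][C@@H:8]1c1ccoc1`. On both paths C1-C8 drops to a single bond and C2-N9 drops from a triple to a double bond.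

Now for what one would expect from the structures alone. The forecaster reasoned that S5 would be the soft nucleophilic end of the unit and that C2 would be the electrophilic end. It expected the largest filled-orbital amplitude of the alkene to lie on C1. The forecaster thought that C2 should bond to C1. It reasoned that the furan ring would stabilize positive or radical character at C8 as S5 closed onto that carbon. The forecaster expected that the substituted carbon at sulfur path would have the lower barrier, and that the gap would show up clearly.

What follows is electronic energy at ωB97M-V/def2-TZVP on geometries from B3LYP-D3(BJ)/def2-SVP in the gas phase wherever nothing else is named, with each barrier counted from the separated molecules. The blind forecast that the substituted carbon at sulfur path would have the lower barrier does not hold: the barrier in electronic energy above the separated molecules at ωB97M-V/def2-TZVP//B3LYP-D3(BJ)/def2-SVP in the gas phase on the substituted carbon at carbon path, 6.9 kcal/mol, is lower than that on the substituted carbon at sulfur path, 9.5 kcal/mol. As for the size of the gap, the blind forecast of 2.2 kcal/mol for the gap by which the substituted carbon at sulfur path would lie below the other, both barriers taken in electronic energy above the separated molecules at ωB97M-V/def2-TZVP//B3LYP-D3(BJ)/def2-SVP in the gas phase, came out 4.8 kcal/mol too large.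

Now the two paths side by side: the substituted carbon at carbon path is favoured over the substituted carbon at sulfur path, of the paths computed, and the barrier in electronic energy above the separated molecules at ωB97M-V/def2-TZVP//B3LYP-D3(BJ)/def2-SVP in the gas phase of the substituted carbon at carbon path lies 2.6 kcal/mol below that of the substituted carbon at sulfur path. The products offer a comparison too: the reaction energy in electronic energy between the separate, relaxed molecules of the two sides at ωB97M-V/def2-TZVP//B3LYP-D3(BJ)/def2-SVP in the gas phase on the substituted carbon at sulfur path, -48.4 kcal/mol, and that on the substituted carbon at carbon path, -48.8 kcal/mol, are about the same. A second pair of barriers comes with the geometries: the barrier in electronic energy above the separated molecules at B3LYP-D3(BJ)/def2-SVP in the gas phase on the substituted carbon at sulfur path, 3.7 kcal/mol, is higher than that on the substituted carbon at carbon path, 2.3 kcal/mol.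

What do the two transition states look like? The bond orders are of Wiberg's kind, in the IAO basis and the charges are IAO charges, at B3LYP-D3(BJ)/def2-SVP. The transition state is early in both paths. Take the new bonds one path at a time: C2-C1 stands at 31% of its change in bond order at the transition state of the substituted carbon at sulfur path, and S5-C8 stands at 21% of its change in bond order. Turning to the other path, C2-C8 stands at 30% of its change in bond order at the transition state of the substituted carbon at carbon path, and S5-C1 stands at 33% of its change in bond order. Put in one line, at the transition state of the substituted carbon at carbon path, S5-C1 and C2-C8 are about equally far along.

Now look at the outer atoms themselves. The carbon end comes next: the charge on C2 at the transition state of the substituted carbon at sulfur path, 0.12 e, and that at the transition state of the substituted carbon at carbon path, 0.13 e, are about the same. Then the sulfur end: the charge on S5 at the transition state of the substituted carbon at sulfur path, -0.04 e, is more negative than that at the transition state of the substituted carbon at carbon path, 0.02 e.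

Does the charge on S5 go along with the barrier in this pair?

In this pair the lower barrier in electronic energy above the separated molecules at ωB97M-V/def2-TZVP//B3LYP-D3(BJ)/def2-SVP in the gas phase goes with the more positive charge on S5 at the transition state.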